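Read from the left, the drawn step has a pyridine ring attached to a five-membered ring: `O=[c:6]1[o:8][n:9][c:5](-[c:4]2ccncc2)[o:7]1>>O=[C:6]=[O:8].c1c[c:4]([N:9]=[C:5]=[O:7])ccn1`. As drawn, from left to right, this step is a loss of carbon dioxide from a dioxazolone to an isocyanate (the Lossen type).

The five-membered ring of `O=[c:6]1[o:8][n:9][c:5](-[c:4]2ccncc2)[o:7]1` runs C6, O8, N9, C5, O7 and back to C6. C6 is a carbonyl carbon: it carries a doubly bonded oxygen outside the ring and stands between the two ring oxygens, O7 and O8. C5 carries the one substituent, the pyridine ring, attached through C4; its other neighbours are O7 and N9, with a double bond to N9 as drawn. N9 carries no substituent: its neighbours are C5 and O8, and N9-O8 is a single bond. C4 is the pyridine carbon opposite the pyridine nitrogen, and each of its two ring neighbours carries one hydrogen. None of the labelled atoms bears a hydrogen, and the pyridine nitrogen has no bond that changes.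

Three bonds break: C4-C5, N9-O8 and C6-O7. One bond forms: C4-N9. The two breaks in the five-membered ring split it into two fragments: C6 with O8 and the carbonyl oxygen, and N9 with C5 and O7. In the first fragment, O8-C6 rises to a double bond, and C6 now has double bonds to both its oxygens in `O=C=O`. In the second, C5-O7 rises to a double bond, and C5 now has two neighbours, N9 and O7. N9 now bears the pyridine ring through C4, and the isocyanate `O=C=Nc1ccncc1` is complete.

Both barriers count from the reactant at its lowest located minimum, at B3LYP-D3(BJ)/def2-SVP, with geometries and harmonic frequencies of that level, as an ideal gas at 298.15 K and 1 atm; in this class one molecule passes through the saddle point. A Gibbs free energy of activation adds to the electronic barrier the changes in zero-point energy, thermal enthalpy and, times minus the temperature, entropy. This reaction's barrier: 42.7 kcal/mol in electronic energy, 38.1 kcal/mol in free energy; the correction is -4.6 kcal/mol. The entropy term alone comes to -2.1 kcal/mol: a single molecule keeps its translation and nearly all its rotation on the way to the saddle point. Four in five of 233 counted reactions of the class show a correction from -4.8 kcal/mol to -3.7 kcal/mol, median -4.2 kcal/mol; here it lies inside that range. What to try on a further reaction of the class: take off 4.2 kcal/mol, allow a margin of 0.6 kcal/mol; at least four cases in five stayed inside that. Here: 42.7 kcal/mol less 4.2 kcal/mol leaves 38.5 kcal/mol, against 38.1 kcal/mol computed: 0.4 kcal/mol apart, inside the margin.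

How often such an estimate holds was counted on some computed cases of the class; for further cases it may hold less often.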